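The exam question asks for the course of the step `CC(C)[S@:7](=[O:3])[S:8][CH2:4]c1ccoc1>>CC(C)[S:7][OH:3].c1cc([CH:4]=[S:8])co1`: which bonds change, how high the barrier stands and where the transition state lies.

On the left, S7 carries an isopropyl group, a doubly bonded O3 and S8. S8 is joined to C4, a methylene carbon that bears a furan ring and the hydrogen H4. Read along the chain, the reacting atoms run O3, S7, S8, C4, H4. On the right stand two molecules. In one, S7 keeps the isopropyl group and carries O3, which now bears the former H4. In the other, C4 keeps the furan ring and is doubly bonded to S8. The drawing therefore gives three bonds to follow: H4-O3 forms, H4-C4 breaks and S8-S7 breaks. C4-S8 rises to a double bond, and S7-O3 drops to a single bond. At the transition state the reacting atoms form a ring of five atoms.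

As drawn, from left to right, this step is a syn elimination of a thiosulfinate over five centres, giving a thiocarbonyl compound and a sulfenic acid.

The drawing leaves two matters open: the place of the transition state on the path and the order of the bond changes. Both are answered by following the path from the reactant end.

Here the level is B3LYP-D3(BJ)/def2-SVP in the gas phase, energies are told in electronic energy and a barrier is measured from the minimum at the reactant end of the path, save where something else is named. By bond order is meant the Wiberg bond order in the IAO basis, by charge the IAO charge.

Where does the transition state lie? The transition state is reached at 45% of the stretch of the path in which the bonds change. How far have the bond changes come there? Judged by how far the bond changes have come at the transition state, 51% on average (under 40% early, over 60% late), the transition state is central; the per cent of the stretch says where it lies on the way, which is another measure. How high does it stand? The calculation gives a 13.6 kcal/mol barrier at B3LYP-D3(BJ)/def2-SVP in the gas phase, in electronic energy, above the minimum at the reactant end of the path. Beside it stands a 25.3 kcal/mol barrier at ωB97M-V/def2-TZVP//B3LYP-D3(BJ)/def2-SVP in the gas phase, in electronic energy, above the minimum at the reactant end of the path.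

Do H4-C4 and H4-O3 change together or one after the other? Along the path H4-C4 and H4-O3 change together. And how do these two bonds stand against each other at the transition state? At the transition state, H4-C4 and H4-O3 are about equally far along. Where does S8-S7 reach the midpoint of its change? S8-S7 reaches half of its change at 47% of the stretch of the path in which the bonds change.

Look next at H4 between C4 and O3, and at S8-S7. 50% of the way along the stretch of the path in which the bonds change, the electronic energy at B3LYP-D3(BJ)/def2-SVP in the gas phase lies 11.8 kcal/mol above the minimum at the reactant end of the path; H4-O3 measures 1.08 Å (bond order 0.62), H4-C4 measures 1.54 Å (0.25), S8-S7 measures 2.58 Å (0.35).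

Then look again at H4, now bonded to O3, and at S8, the atom that stays on C4. 96% of the way along that stretch, the energy lies at 4.4 kcal/mol; H4-O3 measures 0.99 Å (bond order 0.79), H4-C4 measures 1.98 Å (0.07), S8-S7 measures 2.88 Å (0.15). The calculation puts the step at a 3.1 kcal/mol reaction energy at B3LYP-D3(BJ)/def2-SVP in the gas phase, in electronic energy, between the minima at the two ends of the path. A basis as small as def2-SVP describes oxidised sulfur poorly. This step's reaction energy is better taken from ωB97M-V/def2-TZVP, which on the same geometries gives +13.9 kcal/mol.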